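Question: for the step `O[CH3:2].C[CH:3](C)[CH:9]=O>>C[CH2:3]C.O=[CH:9][CH2:2]O`, which bonds change between which atoms, and what does the calculation give for its barrier?

The ring of four reacting atoms at the saddle point is H2, C2, C9 and C3, taken in that sequence around it. Sorted by what happens to the bonds, this step stands with steps that start from two molecules, from a public data set, recomputed at one level, in which likewise a carbon-carbon bond forms, a carbon-hydrogen bond forms, a carbon-carbon bond breaks and a carbon-hydrogen bond breaks. The class takes in which changing bonds share an atom and leaves out all else in a structure; in size the members go up to 10 non-hydrogen atoms.

One partner, `[CH3:2]O`, is methanol. Its only carbon, C2, bears a hydroxyl group and three hydrogens, and H2 is the one of these three that reacts. The other partner, `C[CH:3](C)[CH:9]=O`, is isobutyraldehyde. Its central carbon, C3, bears two methyl groups and one hydrogen of its own, and it is joined to C9, the aldehyde carbon, which bears a double-bonded oxygen and one hydrogen. Of the three reacting carbons, C2 and C3 carry single bonds alone, and C9 carries the carbon-oxygen double bond. In the methanol, C2-H2 breaks; in the aldehyde, C3-C9 breaks. C3-H2 forms, and C9-C2 forms. Two products result: `C[CH2:3]C`, propane, whose central carbon C3 now bears the former H2 where C9 stood, and `O=[CH:9][CH2:2]O`, glycolaldehyde, whose new C9-C2 bond joins the aldehyde carbon to a carbon bearing the hydroxyl group and two hydrogens.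

The two barriers told here count from the separated molecules; in this class two molecules meet at the saddle point; all at B3LYP-D3(BJ)/def2-SVP, geometries and harmonic frequencies too, as ideal gases at 298.15 K and 1 atm each. To reach a free energy of activation the electronic barrier is corrected for zero-point energy, for thermal enthalpy and, through minus the temperature times its change, for entropy. For this step the calculation gives 78.3 kcal/mol in electronic energy and 88.4 kcal/mol in free energy: its correction is +10.1 kcal/mol. At the saddle point the two partners travel and tumble as one body; the free motion that is lost shows in the entropy term, +11.6 kcal/mol by itself. +9.8 kcal/mol is the median correction over 85 of the class's steps, and +8.4 kcal/mol to +11.1 kcal/mol holds four in five of them; the step told here lies inside that range. Adding 9.8 kcal/mol to the electronic barrier of each of these steps gave the one in free energy to within 1.4 kcal/mol in at least four cases in five: the margin to keep. On this step the rule predicts 88.1 kcal/mol, the calculation finds 88.4 kcal/mol, 0.3 kcal/mol away, inside the margin.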